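Question: for the rearrangement `C=[CH:1][CH:5](C(C)[C:9](O)=[O:3])[OH:8]>>C=[CH:1][C:9](O)(C(C)[CH:5]=[O:8])[OH:3]`, what would a reader of the structures alone forecast for the barrier, for the two breaking bonds and for the look of the transition state, and what does the calculation give?

The forecaster pictured a transfer of the vinyl group from one carbon to another, joined to a proton transfer between two oxygens, all in one step. The forecaster reasoned that the vinyl group should be a poor migrating partner. It reasoned further that the acid carbonyl should be a weak electrophile, since the forecaster thought that the neighbouring hydroxyl oxygen donates into it. The forecaster also judged that the migrating carbon would have to bridge two carbons held apart by the methyl-bearing carbon. The forecaster held that the product should be less stable than the reactant. From these reasons together it expected a demanding step and guessed its barrier accordingly. The forecaster argued that a product above the reactant should give a late transition state. The carbon-carbon bond to be broken was expected to be well stretched there. The forecaster thought that the proton transfer should be the softest motion, so the oxygen-hydrogen bond to be broken was expected to be clearly stretched but still partly intact.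

Now the structures as drawn. The reactant is `C=[CH:1][CH:5]([OH:8])C(C)[C:9](=[O:3])O` and the product is `C=[CH:1][C:9](O)([OH:3])C(C)[CH:5]=[O:8]`. Between the two, C5-C1 breaks and C9-C1 forms, which places the vinyl carbon C1 on the former carboxyl carbon. O8-H8 breaks and O3-H8 forms, which places the hydrogen on the former carbonyl oxygen. C5-O8 rises to a double bond and C9-O3 drops to a single bond. The six atoms H8, O8, C5, C1, C9 and O3 form a ring at the transition state.

For the geometry of that ring the calculation gives lengths of 2.04 Å for C9-C1 and 1.07 Å for O3-H8 and 1.94 Å for C5-C1 and 1.45 Å for O8-H8 at the transition state. A word on definitions comes next: charges are IAO charges and bond orders are Wiberg bond orders in the IAO basis, at B3LYP-D3(BJ)/def2-SVP on the data set's geometries. For the two carbon-carbon bonds the calculation gives C5-C1 with a bond order of 0.50 at the transition state and C9-C1 with a bond order of 0.41. For the two bonds to hydrogen it gives O8-H8 with a bond order of 0.27 and O3-H8 with a bond order of 0.59. The two carbon-oxygen bonds of the ring appear as C5-O8 with a bond order of 1.41 and C9-O3 with a bond order of 1.23. On how far the two bonds to H8 have come: O8-H8 has made 71% of its change in bond order, and O3-H8 has made 71% of its change in bond order. For the carbon-carbon bonds the shares are these: C5-C1 has made 50% of its change in bond order, and C9-C1 has made 42% of its change in bond order. Over the whole ring, on average the four forming and breaking bonds stand at 59% of their change in bond order. The charges at the migrating carbon and its new partner come out as -0.25 e on C1 and 0.50 e on C9.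

The energies need their convention: the level is B3LYP-D3/TZVP in the gas phase and the energies are given in electronic energy, unless something else is named; a barrier is counted from the reactant as the data set optimised it on its own. The energies are the RGD1 data set's own, at B3LYP-D3/TZVP; the set assigned the saddle point to this reaction with a trained classifier and reports no path followed from it at a DFT level; bond orders and charges are ours, at B3LYP-D3(BJ)/def2-SVP on the data set's geometries. The calculation gives a barrier of 69.3 kcal/mol in electronic energy at B3LYP-D3/TZVP in the gas phase (above the reactant as the data set optimised it on its own). Between the two sides it gives a reaction energy of 15.7 kcal/mol in electronic energy at B3LYP-D3/TZVP in the gas phase (between the molecules of the two sides, each as the data set optimised it on its own). For the back reaction it gives a 53.6 kcal/mol reverse barrier in electronic energy at B3LYP-D3/TZVP in the gas phase (above the product as the data set optimised it on its own).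

The verdicts follow, item by item. On the barrier: the blind forecast of 52.0 kcal/mol for the barrier in electronic energy at B3LYP-D3/TZVP in the gas phase (above the reactant as the data set optimised it on its own) came out 17.3 kcal/mol too low. On the carbon-carbon bond that breaks: the blind forecast of 2.15 Å for C5-C1 at the transition state came out 0.21 Å too long. On the oxygen-hydrogen bond that breaks: the forecast of 1.20 Å for O8-H8 came out 0.25 Å too short. On the look of the saddle point: the blind forecast that the transition state would be late does not hold: the transition state is central.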